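Which groups sit on or next to the reacting atoms? The ring is the same in both members, `O=c1o[cH:9][cH:5][cH:8][cH:7]1`. C7 stands next to the lactone carbonyl carbon, and C9 is bonded to the ring oxygen. The alkene is `[CH2:4]=[CH:6]B(OC)OC` in one member and `[CH2:4]=[CH:6]C1CC1` in the other. Each alkene has a bare methylene end, C4, and a substituted end, C6. The one change is the group on C6: dimethoxyboryl or cyclopropyl. It stands directly on an atom that receives a new bond.

Which bonds change? The dimethoxyboryl member is drawn as `O=c1o[cH:9][cH:5][cH:8][cH:7]1.COB(OC)[CH:6]=[CH2:4]>>COB(OC)[C@H:6]1[C@H:9]2OC(=O)[C@H:7]([CH:8]=[CH:5]2)[CH2:4]1`. C7-C4 forms, C9-C6 forms, C4-C6, C7-C8 and C5-C9 drop to single bonds and C8-C5 rises to a double bond. The cyclopropyl member is drawn with the same changes.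

What should the group on C6 do to the barrier? The forecaster reasoned that the cyclopropyl group would be a mild donor through its bent bonds. It expected that alkene to behave much like a simple alkyl-substituted alkene. The forecaster reasoned that the methoxy groups would soften the empty orbital on boron but that the alkene's empty orbital would still sit lower. It thought that boron on C6 could accept some density from the ring oxygen beside C9. It expected the regiochemistry to cost the boryl case something and judged that the stronger activation would outweigh that cost. The forecaster concluded that the dimethoxyboryl member would have the lower barrier and guessed a size for the gap.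

For the barriers, energies are given in electronic energy at ωB97M-V/def2-TZVP//B3LYP-D3(BJ)/def2-SVP in the gas phase, unless something else is named, and a barrier is counted from the separated molecules. The blind forecast that the dimethoxyboryl member would have the lower barrier holds: the barrier in electronic energy above the separated molecules at ωB97M-V/def2-TZVP//B3LYP-D3(BJ)/def2-SVP in the gas phase for the dimethoxyboryl member, 17.2 kcal/mol, is lower than that for the cyclopropyl member, 21.5 kcal/mol. Turning to the gap, the blind forecast of 2.0 kcal/mol for the gap by which the dimethoxyboryl member would lie below the other, both barriers taken in electronic energy above the separated molecules at ωB97M-V/def2-TZVP//B3LYP-D3(BJ)/def2-SVP in the gas phase, came out 2.3 kcal/mol too small. In the calculation, the barrier in electronic energy above the separated molecules at ωB97M-V/def2-TZVP//B3LYP-D3(BJ)/def2-SVP in the gas phase of the dimethoxyboryl member lies 4.3 kcal/mol below that of the cyclopropyl member.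

How far has C9-C6, the bond at the carbon with the group, come beside C7-C4? The bond orders are of Wiberg's kind, in the IAO basis, at B3LYP-D3(BJ)/def2-SVP. C7-C4 at the transition state of the dimethoxyboryl member, 2.20 Å, and C9-C6, 2.17 Å, are about the same, and at the transition state of the dimethoxyboryl member, C7-C4 and C9-C6 are about equally far along. C7-C4 at the transition state of the cyclopropyl member, 2.21 Å, and C9-C6, 2.20 Å, are about the same, and C7-C4 and C9-C6 are about equally far along at the transition state of the cyclopropyl member. Across the pair, the two members are about the same in the C7-C4 distance, the C9-C6 distance, the mean share of their change in bond order that the two forming bonds have made and the synchronicity, all at the transition state.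

Where does the step end? The reaction energy in electronic energy between the separate, relaxed molecules of the two sides at ωB97M-V/def2-TZVP//B3LYP-D3(BJ)/def2-SVP in the gas phase for the cyclopropyl member, -30.5 kcal/mol, is lower than that for the dimethoxyboryl member, -29.2 kcal/mol.

And the barriers at the level used for the geometries? The barrier in electronic energy above the separated molecules at B3LYP-D3(BJ)/def2-SVP in the gas phase for the dimethoxyboryl member, 12.3 kcal/mol, is lower than that for the cyclopropyl member, 17.6 kcal/mol.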